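What did the forecaster have in hand? It had the structures, the bonds that change, the level and the medium. The calculation's numbers stayed hidden from it, so a sceptic has to keep apart what a drawing can tell and what it cannot.

The drawn step is `Clc1ccc([C:6]#[N+:8][S-:3])cc1.C[Se][CH:1]=[CH2:2]>>C[Se][C@@H:1]1[C:6](c2ccc(Cl)cc2)=[N:8][S:3][CH2:2]1`.

The step drawn here, read from left to right, is a 1,3-dipolar cycloaddition of a nitrile sulfide to an alkene.

Partner A is `[S-:3][N+:8]#[C:6]c1ccc(Cl)cc1`, which bears S3, C6 and N8, and partner B is `[CH2:2]=[CH:1][Se]C`, which bears C1 and C2.

The drawing itself shows this much. C6 carries the aryl group and is joined to N8, and N8 is joined to S3. C1 bears the methylselanyl group, and C2 is the terminal carbon of the alkene. The new bonds are C6-C1 and S3-C2. The product holds a five-membered ring.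

Everything past that is inference. The forecaster reasoned that C6 would be the electrophilic end of the dipole and that S3 would be the soft, nucleophilic end. The forecaster reasoned that the selenium on C1 would make the alkene electron-rich and raise its frontier orbital. The forecaster argued that the sulfur-carbon bond would be long by nature and that soft sulfur would interact at longer range. It expected C6-C1 to be the tighter contact at the saddle point and S3-C2 to be the looser one. The forecaster reasoned that a fragile dipole would become a stable ring and release a great deal of energy. The forecaster concluded that the transition state should come early. The forecaster guessed a value for the barrier and a length for each new bond.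

What has to be known, then? The distances at the saddle point come into question at once. The optimised structure has a C6-C1 distance of 2.28 Å at the transition state.

The forecast of 2.20 Å for C6-C1 is 0.08 Å shorter than the calculated value and counts as a hit.

The sulfur end comes next, with an S3-C2 distance of 2.66 Å.

The forecast of 2.60 Å for S3-C2 is 0.06 Å shorter than the calculated value and counts as a hit.

What yardstick do those distances need? The path ends with a C6-C1 distance of 1.52 Å at the product end of the path and an S3-C2 distance of 1.85 Å.

Distances alone leave open how much bonding exists at the saddle point, and that calls for another measure. The bond orders are of Wiberg's kind, in the IAO basis and the charges are IAO charges, at B3LYP-D3(BJ)/def2-SVP. On that scale, the bond order of C6-C1 at the transition state, 0.28, and that of S3-C2, 0.29, are about the same. And the two bonds already present in the partners? The saddle point has a C6-N8 bond order of 2.12 at the transition state and a C1-C2 bond order of 1.65.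

How far along is the step as a whole? C6-C1 stands at 28% of its change in bond order, and S3-C2 stands at 30% of its change in bond order. S3-C2 and C6-C1 are about equally far along at the transition state. On average the two forming bonds stand at 29% of their change in bond order at the transition state. The path runs in one stage.

The blind forecast that the transition state would be early holds: the saddle point is early.

Which frontier pair stands closer? The gap from the HOMO of partner B to the LUMO of partner A at B3LYP-D3(BJ)/def2-SVP, 3.6 eV, is smaller than the gap from the HOMO of partner A to the LUMO of partner B at B3LYP-D3(BJ)/def2-SVP, 6.0 eV.

Energies remain to be settled, and energies are given in enthalpy at ωB97M-V/def2-TZVP//B3LYP-D3(BJ)/def2-SVP in the gas phase, unless something else is named, and a barrier is counted from the separated molecules. How much does the whole step release? The calculation arrives at a reaction energy of -51.0 kcal/mol in enthalpy between the separate, relaxed molecules of the two sides at ωB97M-V/def2-TZVP//B3LYP-D3(BJ)/def2-SVP in the gas phase.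

What does it cost to bend the partners into their saddle-point shapes? Here the electronic distortion energy of partner A at B3LYP-D3(BJ)/def2-SVP in the gas phase, 15.3 kcal/mol, is larger than that of partner B, 9.4 kcal/mol. Against that cost stands an electronic interaction energy of -20.4 kcal/mol between the two distorted partners at the transition state at B3LYP-D3(BJ)/def2-SVP in the gas phase. The 15.3 kcal/mol of electronic energy to distort partner A, the 9.4 kcal/mol of electronic energy to distort partner B and the electronic interaction energy of -20.4 kcal/mol between them add up to the barrier of 4.3 kcal/mol in electronic energy above the separated molecules at B3LYP-D3(BJ)/def2-SVP in the gas phase.

How high, then, is the climb in the convention of this text? The calculation places it at a 9.4 kcal/mol barrier in enthalpy above the separated molecules at ωB97M-V/def2-TZVP//B3LYP-D3(BJ)/def2-SVP in the gas phase.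

The blind forecast of 11.0 kcal/mol for the barrier in enthalpy above the separated molecules at ωB97M-V/def2-TZVP//B3LYP-D3(BJ)/def2-SVP in the gas phase lies 1.6 kcal/mol over the calculated value and counts as a hit.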